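What happens in `C[N-:2][N+:3]#[C:9]C(F)(F)F.COC(C[C:8]#[CH:6])OC>>COC(C[c:8]1[n:2](C)[n:3][c:9](C(F)(F)F)[cH:6]1)OC`, how high is its barrier, and how does its transition state look?

The forecaster's first thought on seeing the structures was of the trifluoromethyl group on C9, which should pull electron density out of the dipole and lower its empty frontier orbital. That pull should leave C9 especially electrophilic. The forecaster reasoned that the alkyne would be mildly electron-rich with only an alkyl substituent on C8. The main orbital interaction should then run from the filled alkyne orbital into the empty orbital of the dipole. The largest coefficients should sit on C9 and on the terminal carbon C6. The forecaster judged that the nitrogen end N2 would be the less reactive end of the dipole. The forecaster concluded that C9-C6 should be the shorter of the two forming bonds at the transition state and that both should still be long.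

For the energy, the forecaster argued that a reactive dipole and a terminal alkyne should be a good match. It reasoned that the ring product would make the step strongly exothermic, and it concluded that the barrier should be low. A low barrier on a strongly downhill path should place the transition state early, with the two molecules only slightly distorted.

Now let us leave expectation and go through the step slowly.

As drawn, from left to right, this step is a 1,3-dipolar cycloaddition of a nitrile imine to an alkyne.

Partner A is `C[N-:2][N+:3]#[C:9]C(F)(F)F`, which bears N2, N3 and C9, and partner B is `[CH:6]#[C:8]CC(OC)OC`, which bears C6 and C8.

Look at the drawing of the first molecule: a methyl group sits on N2, which carries a formal negative charge, N3 carries a formal positive charge, and N3 is triply bonded to C9, which bears the trifluoromethyl group. In the second molecule C6 bears the terminal hydrogen, and C8 is joined to a methylene group leading to a carbon with two methoxy groups. In the product C9 is bonded to C6 and N2 is bonded to C8, so two bonds form and a five-membered ring closes.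

Where do these two bonds stand at the saddle point? The optimised structure has a C9-C6 distance of 2.30 Å at the transition state. The forecast of 2.20 Å for C9-C6 is 0.10 Å shorter than the calculated value and counts as a hit. The other forming bond comes out as an N2-C8 distance of 2.56 Å. The forecast of 2.45 Å for N2-C8 is 0.11 Å shorter than the calculated value and counts as a hit. For scale, the finished ring has a C9-C6 distance of 1.41 Å at the product end of the path and an N2-C8 distance of 1.37 Å.

We can now speak of energies, and one convention covers them: what follows is electronic energy with zero-point energy at ωB97M-V/def2-TZVP on geometries from B3LYP-D3(BJ)/def2-SVP in the gas phase, with each barrier counted from the separated molecules, wherever nothing else is named. What does it cost to bring the two molecules into the shape of the saddle point, and what comes back from their contact? The 9.8 kcal/mol of electronic energy to distort partner A, the 3.8 kcal/mol of electronic energy to distort partner B and the electronic interaction energy of -10.5 kcal/mol between them add up to the barrier of 3.1 kcal/mol in electronic energy above the separated molecules at B3LYP-D3(BJ)/def2-SVP in the gas phase. The electronic distortion energy of partner A at B3LYP-D3(BJ)/def2-SVP in the gas phase, 9.8 kcal/mol, is larger than that of partner B, 3.8 kcal/mol. The frontier orbitals come next: the gap from the HOMO of partner A to the LUMO of partner B at B3LYP-D3(BJ)/def2-SVP, 8.1 eV, is larger than the gap from the HOMO of partner B to the LUMO of partner A at B3LYP-D3(BJ)/def2-SVP, 5.8 eV.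

Two continuum media can be set beside the gas phase. The barrier, counted from the separated molecules, rises by 1.2 kcal/mol on the way from the gas phase into the SMD (solvation model based on density) continuum model of toluene, at B3LYP-D3(BJ)/def2-SVP, in electronic energy. The barrier, counted from the separated molecules, rises by 2.3 kcal/mol on the way from the gas phase into the SMD (solvation model based on density) continuum model of acetonitrile, at B3LYP-D3(BJ)/def2-SVP, in electronic energy.

Over the whole step the calculation arrives at a reaction energy of -114.2 kcal/mol at ωB97M-V/def2-TZVP//B3LYP-D3(BJ)/def2-SVP in the gas phase, in electronic energy with zero-point energy, between the separate, relaxed molecules of the two sides.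

Now the height of the barrier itself, one method after another. With the saddle point and the minima on both sides kept as optimised at B3LYP-D3(BJ)/def2-SVP, the barrier in electronic energy with zero-point energy above the separated molecules in the gas phase comes to 3.5 kcal/mol at B3LYP-D3(BJ)/def2-SVP, 6.7 kcal/mol at B3LYP-D3(BJ)/def2-TZVP, 6.3 kcal/mol at M06-2X/6-31G(d), 9.5 kcal/mol at ωB97X-D/def2-TZVP and 8.1 kcal/mol at ωB97M-V/def2-TZVP. The blind forecast of 11.0 kcal/mol for the barrier in electronic energy with zero-point energy above the separated molecules at ωB97M-V/def2-TZVP//B3LYP-D3(BJ)/def2-SVP in the gas phase lies 2.9 kcal/mol over the calculated value.

One last question remains, and it needs a convention of its own: by bond order is meant the Wiberg bond order in the IAO basis, by charge the IAO charge, at B3LYP-D3(BJ)/def2-SVP. How far have the bonds come? The saddle point carries C9-C6 with a bond order of 0.22 at the transition state and N2-C8 with a bond order of 0.14. Around the ring the calculation shows N3-N2 with a bond order of 1.55, C9-N3 with a bond order of 1.99 and C6-C8 with a bond order of 2.65. C9-C6 has made 17% of its change in bond order, and N2-C8 has made 11% of its change in bond order. The two forming bonds have made 14% of their change in bond order on average. Along the path C9-C6 changes before N2-C8, and along the path the bonds change in one stage. The blind forecast that the transition state would be early holds: this is an early transition state.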